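`Cl[C:1]([CH:2]=[CH2:7])=[CH2:3].O=C[C:6](Cl)=[CH2:4]`

The bonds change within a ring of six atoms, C1, C2, C7, C6, C4 and C3, closed at an endo transition state with the diene `[CH2:7]=[CH:2][C:1](=[CH2:3])Cl` in its s-cis form. The diene carries chlorine on C1, and its two methylene ends are C7 and C3. The other reactant, `[CH2:4]=[C:6](Cl)C=O`, carries chlorine and the aldehyde group on C6, and C4 is its methylene end. Two bonds form: C7-C6 is a new bond, and C3-C4 is a new bond. C7-C2 drops to a single bond, C1-C3 drops to a single bond, and C6-C4 drops to a single bond. C2-C1 rises to a double bond. The product is the cyclohexene `O=C[C@@]1(Cl)CC=C(Cl)CC1`.

How high does this one saddle point lie? The question has no meaning until a zero and a method are named: from where is the climb counted, and with which description of the electrons?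

A convention comes first: what follows is electronic energy at ωB97M-V/def2-TZVP on geometries from B3LYP-D3(BJ)/def2-SVP in the gas phase wherever nothing else is named, with each barrier counted from the separated molecules. On that footing the calculation finds a barrier in electronic energy above the separated molecules at ωB97M-V/def2-TZVP//B3LYP-D3(BJ)/def2-SVP in the gas phase that comes to 15.5 kcal/mol.

The two reactants can also meet in a complex ahead of the saddle point, and this complex is a second starting point for the count. From there the same saddle point shows a barrier in electronic energy above the complex of the two partners at ωB97M-V/def2-TZVP//B3LYP-D3(BJ)/def2-SVP in the gas phase that comes to 17.6 kcal/mol. How far apart are the two zeros at the level of the geometries itself? There, counted from the complex of the two partners the barrier in electronic energy at B3LYP-D3(BJ)/def2-SVP in the gas phase is 4.1 kcal/mol higher than counted from the separated molecules. The depth of the complex is no sharp number here: in a double-zeta basis close partners borrow each other's basis functions, and that lowers both the complex and the transition state by a few kcal/mol against the separated molecules.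

What do other methods give for the same structures? Side by side, with the saddle point and the minima on both sides kept as optimised at B3LYP-D3(BJ)/def2-SVP, the barrier in electronic energy above the separated molecules in the gas phase comes to 7.4 kcal/mol at B3LYP-D3(BJ)/def2-SVP, 16.3 kcal/mol at B3LYP/6-31G(d), 11.5 kcal/mol at M06-2X/6-31G(d), 12.2 kcal/mol at ωB97X-D/def2-SVP and 15.5 kcal/mol at ωB97M-V/def2-TZVP. Each result can be restated as a shift against the method of the geometries. For the first of them, in electronic energy in the gas phase, the change from B3LYP-D3(BJ)/def2-SVP to B3LYP/6-31G(d)//B3LYP-D3(BJ)/def2-SVP raises the barrier, counted from the separated molecules, by 8.9 kcal/mol. Next, in electronic energy in the gas phase, the change from B3LYP-D3(BJ)/def2-SVP to M06-2X/6-31G(d)//B3LYP-D3(BJ)/def2-SVP raises the barrier, counted from the separated molecules, by 4.0 kcal/mol. Finally, in electronic energy in the gas phase, the change from B3LYP-D3(BJ)/def2-SVP to ωB97X-D/def2-SVP//B3LYP-D3(BJ)/def2-SVP raises the barrier, counted from the separated molecules, by 4.8 kcal/mol.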